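What is the barrier of the step `C[C:1]1=[N+:3]([O-:4])CCC1.C[N:5]=[CH2:7]>>C[C@:1]12CCC[N:3]1[O:4][N:5](C)[CH2:7]2`, given that one saddle point can be quoted as several different numbers, all of them correct?

The bonds C1-C7 and O4-N5 have to be made. C1-N3 drops to a single bond, and C7-N5 drops to a single bond. In the drawn reactants N3 carries the positive formal charge and O4 the negative one; the product has neither. C1 keeps its methyl group and N5 keeps its own. The product holds two five-membered rings that share a bond.

The step drawn here, read from left to right, is a 1,3-dipolar cycloaddition of a nitrone to an imine. This way round is computed here as a rival to the other one; whether partners of these two kinds take it in an experiment is not said here.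

How high does the saddle point stand above the separated molecules? How does its height read in each kind of energy? Where does the step end?

To set the terms, what follows is electronic energy at ωB97M-V/def2-TZVP on geometries from B3LYP-D3(BJ)/def2-SVP in the gas phase wherever nothing else is named, with each barrier counted from the separated molecules. The exo transition state of this step has a barrier of 23.7 kcal/mol in electronic energy above the separated molecules at ωB97M-V/def2-TZVP//B3LYP-D3(BJ)/def2-SVP in the gas phase. The zero-point term is the next thing to bring in, and the calculation finds a barrier of 25.6 kcal/mol in electronic energy with zero-point energy above the separated molecules at ωB97M-V/def2-TZVP//B3LYP-D3(BJ)/def2-SVP in the gas phase. The same saddle point shows a barrier of 24.6 kcal/mol in enthalpy above the separated molecules at ωB97M-V/def2-TZVP//B3LYP-D3(BJ)/def2-SVP in the gas phase.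

Free energy is the next kind, and its plain form treats every mode as harmonic. That form yields a barrier of 38.6 kcal/mol in free energy (harmonic, 1 atm) above the separated molecules at ωB97M-V/def2-TZVP//B3LYP-D3(BJ)/def2-SVP in the gas phase. A different treatment of the low modes brings a barrier of 38.9 kcal/mol in free energy (low modes after Grimme, 1 atm) above the separated molecules at ωB97M-V/def2-TZVP//B3LYP-D3(BJ)/def2-SVP in the gas phase.

One choice remains on this path. The standard state of a free energy for dissolved molecules is the reference concentration at which each species is counted, in place of a reference pressure. The switch of standard state gives a barrier of 36.7 kcal/mol in free energy (harmonic, 1 M) above the separated molecules at ωB97M-V/def2-TZVP//B3LYP-D3(BJ)/def2-SVP in the gas phase. With the low modes handled as before, the saddle point stands at a barrier of 37.0 kcal/mol in free energy (low modes after Grimme, 1 M) above the separated molecules at ωB97M-V/def2-TZVP//B3LYP-D3(BJ)/def2-SVP in the gas phase.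

Where does the step lead? The step has a 6.9 kcal/mol reaction energy in electronic energy between the minima at the two ends of the path at ωB97M-V/def2-TZVP//B3LYP-D3(BJ)/def2-SVP in the gas phase. The same path has a 14.8 kcal/mol reaction energy in electronic energy between the minima at the two ends of the path at B3LYP-D3(BJ)/def2-SVP in the gas phase.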